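The forecaster had the drawn reaction `N#Cc1ccc([N:8]=[N+:3]=[N-:5])cc1.C/[CH:4]=[CH:6]\CC#N>>C[C@@H:4]1[N:8](c2ccc(C#N)cc2)[N:3]=[N:5][C@@H:6]1CC#N` in front of it, and with it the bonds that change, the level and the medium; of the calculation it had no number. The step drawn here, read from left to right, is a 1,3-dipolar cycloaddition of an azide to an alkene. Partner A is `N#Cc1ccc([N:8]=[N+:3]=[N-:5])cc1`, which bears N3, N5 and N8, and partner B is `C/[CH:4]=[CH:6]\CC#N`, which bears C4 and C6. The drawing fixes the connectivity. N8 carries the para-cyanophenyl ring and stands at one end of the chain N8, N3, N5, while N5 is the terminal end. C4 carries a methyl group, C6 carries a cyanomethyl group, and the two are joined by a cis double bond. Two bonds form, N8-C4 and N5-C6. N8-N3 drops to a single bond, and so does C4-C6. The product carries a ring of five atoms.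

From these structures the forecaster reasoned that the alkene would lack conjugation to any withdrawing group. It reasoned that the cyano group one carbon away from C6 would activate the alkene only weakly. The forecaster judged that the cis geometry and the cyanomethyl group would give moderate activation and settled on a figure for the barrier from that. The forecaster argued that the para-cyano group on the ring would draw electron density out of the azide and that the alkene would then donate into it. The forecaster expected the terminal N5 to be the electrophilic end of the azide and the readier partner of C6. It also expected contact between the aryl ring and the methyl group on C4 to stretch N8-C4. The forecaster therefore pictured N8-C4 as the longer forming bond and N5-C6 as the shorter one. It judged that both would still be extended and that the transition state would be central.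

The calculation takes these questions in turn. Along the path the bonds change in one stage. The optimised saddle point has an N8-C4 distance of 2.18 Å at the transition state. The forecast of 2.32 Å for N8-C4 is 0.14 Å longer than the calculated value and counts as a hit. The terminal nitrogen meets C6 at an N5-C6 distance of 2.09 Å. The forecast of 2.10 Å for N5-C6 is 0.01 Å longer than the calculated value and counts as a hit. The product has an N8-C4 distance of 1.48 Å at the product end of the path and an N5-C6 distance of 1.48 Å.

What does it cost to bring the partners to the saddle point? Unless the sentence names something else, read every energy as electronic energy at ωB97M-V/def2-TZVP on geometries from B3LYP-D3(BJ)/def2-SVP in the gas phase and every barrier as measured from the separated molecules. The cost splits into distortion and interaction: the 23.5 kcal/mol of electronic energy to distort partner A, the 9.1 kcal/mol of electronic energy to distort partner B and the electronic interaction energy of -21.6 kcal/mol between them add up to the barrier of 11.0 kcal/mol in electronic energy above the separated molecules at B3LYP-D3(BJ)/def2-SVP in the gas phase. The same structures serve for a comparison of methods: on the geometries optimised at B3LYP-D3(BJ)/def2-SVP, the saddle point's and those of the minima on both sides, the barrier in electronic energy above the separated molecules in the gas phase comes to 11.0 kcal/mol at B3LYP-D3(BJ)/def2-SVP, 14.3 kcal/mol at M06-2X/6-31G(d), 20.3 kcal/mol at M06-2X/def2-TZVP, 11.3 kcal/mol at PBE0-D3(BJ)/def2-SVP and 17.7 kcal/mol at ωB97M-V/def2-TZVP. The blind forecast of 23.0 kcal/mol for the barrier in electronic energy above the separated molecules at ωB97M-V/def2-TZVP//B3LYP-D3(BJ)/def2-SVP in the gas phase lies 5.3 kcal/mol over the calculated value. For the step from end to end the calculation has a -32.9 kcal/mol reaction energy in electronic energy between the separate, relaxed molecules of the two sides at ωB97M-V/def2-TZVP//B3LYP-D3(BJ)/def2-SVP in the gas phase.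

That leaves the look of the transition state. The charges are IAO charges and the bond orders are of Wiberg's kind, in the IAO basis, at B3LYP-D3(BJ)/def2-SVP. The forming bonds carry a bond order of 0.31 for N8-C4 at the transition state and a bond order of 0.39 for N5-C6. The azide chain and the old double bond carry a bond order of 1.37 for N8-N3, a bond order of 2.09 for N3-N5 and a bond order of 1.50 for C4-C6. Counted along the path, N8-C4 stands at 33% of its change in bond order, and N5-C6 stands at 40% of its change in bond order. The two forming bonds have made 36% of their change in bond order on average. On the position of the saddle point on the path, the blind forecast that the transition state would be central does not hold: the transition state is early.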